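Start with the drawing of `[CH2:3]=[CH:8][CH2:7][O:5][C:6](=[S:9])C1CC1`. C6 carries a cyclopropyl ring, a double bond to S9 and a single bond to O5. O5 carries an allyl chain, with C7 on the oxygen, C8 in the middle and C3 as the terminal methylene. The cyclopropyl ring sits outside the reacting atoms.

The reaction as drawn: `C1CC1[C:6]([O:5][CH2:7][CH:8]=[CH2:3])=[S:9]>>C1CC1[C:6](=[O:5])[S:9][CH2:3][CH:8]=[CH2:7]`.

As drawn, from left to right, this step is a concerted [3,3] rearrangement of an O-allylic thiono compound to the S-allylic thiolo compound.

Reading the two sides, S9-C3 forms and O5-C7 breaks in the same step. C6-O5 rises to a double bond and S9-C6 drops to a single bond. C7-C8 rises to a double bond and C8-C3 drops to a single bond. At the saddle point the reacting atoms form a ring of six atoms, in a boat shape.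

What should this step cost, and what should it pay? The forecaster reasoned that a carbon-oxygen double bond was much stronger than a carbon-sulfur double bond. It reasoned that a carbon-sulfur single bond to an allylic carbon would be a comfortable replacement for the lost carbon-oxygen single bond. The step should therefore be distinctly exothermic. The forecaster thought that sulfur would make the long forming bond easy to establish at a distance because it was large and soft. That should lower the barrier against the all-oxygen analogue. The forecaster expected the boat shape to pay a penalty for eclipsing along the forming ring and for poor alignment of the two allyl-type fragments. It reasoned that the long carbon-sulfur distances would soften this cost.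

For everything below, the level is ωB97M-V/def2-TZVP//B3LYP-D3(BJ)/def2-SVP in the gas phase and the energies are given in electronic energy, unless something else is named; a barrier is counted from the reactant at its lowest located minimum.

How high is the climb? The calculation starts from a barrier of 33.3 kcal/mol in electronic energy above the reactant at its lowest located minimum at ωB97M-V/def2-TZVP//B3LYP-D3(BJ)/def2-SVP in the gas phase.

The blind forecast of 31.0 kcal/mol for the barrier in electronic energy above the reactant at its lowest located minimum at ωB97M-V/def2-TZVP//B3LYP-D3(BJ)/def2-SVP in the gas phase lies 2.3 kcal/mol under the calculated value.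

The same saddle point carries other numbers, one for each kind of energy. Next up is a barrier of 31.8 kcal/mol in electronic energy with zero-point energy above the reactant at its lowest located minimum at ωB97M-V/def2-TZVP//B3LYP-D3(BJ)/def2-SVP in the gas phase. Enthalpy brings a barrier of 31.5 kcal/mol in enthalpy above the reactant at its lowest located minimum at ωB97M-V/def2-TZVP//B3LYP-D3(BJ)/def2-SVP in the gas phase.

The free energy of activation is the difference in free energy between the saddle point and the reactant minimum. The harmonic treatment has a barrier of 32.5 kcal/mol in free energy (harmonic, 1 atm) above the reactant at its lowest located minimum at ωB97M-V/def2-TZVP//B3LYP-D3(BJ)/def2-SVP in the gas phase. The other standard state gives a barrier of 32.5 kcal/mol in free energy (harmonic, 1 M) above the reactant at its lowest located minimum at ωB97M-V/def2-TZVP//B3LYP-D3(BJ)/def2-SVP in the gas phase. Treating the low modes after Grimme gives a barrier of 32.3 kcal/mol in free energy (low modes after Grimme, 1 atm) above the reactant at its lowest located minimum at ωB97M-V/def2-TZVP//B3LYP-D3(BJ)/def2-SVP in the gas phase. Their other standard state stands at a barrier of 32.3 kcal/mol in free energy (low modes after Grimme, 1 M) above the reactant at its lowest located minimum at ωB97M-V/def2-TZVP//B3LYP-D3(BJ)/def2-SVP in the gas phase.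

Now keep the structures and change the method.

With the saddle point and the minima on both sides kept as optimised at B3LYP-D3(BJ)/def2-SVP, the barrier in electronic energy above the reactant at its lowest located minimum in the gas phase comes to 28.0 kcal/mol at B3LYP-D3(BJ)/def2-SVP, 26.7 kcal/mol at B3LYP-D3(BJ)/def2-TZVP, 29.6 kcal/mol at PBE0-D3(BJ)/def2-TZVP, 32.4 kcal/mol at ωB97X-D/6-311+G(d,p) and 33.3 kcal/mol at ωB97M-V/def2-TZVP.

Set against B3LYP-D3(BJ)/def2-SVP, B3LYP-D3(BJ)/def2-TZVP//B3LYP-D3(BJ)/def2-SVP lowers the barrier, counted from the reactant at its lowest located minimum, by 1.3 kcal/mol, both in electronic energy in the gas phase. Likewise, set against B3LYP-D3(BJ)/def2-SVP, PBE0-D3(BJ)/def2-TZVP//B3LYP-D3(BJ)/def2-SVP raises the barrier, counted from the reactant at its lowest located minimum, by 1.6 kcal/mol, both in electronic energy in the gas phase. And set against B3LYP-D3(BJ)/def2-SVP, ωB97X-D/6-311+G(d,p)//B3LYP-D3(BJ)/def2-SVP raises the barrier, counted from the reactant at its lowest located minimum, by 4.4 kcal/mol, both in electronic energy in the gas phase.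

Where does the step lead? The path ends with a reaction energy of -11.5 kcal/mol in electronic energy between the minima at the two ends of the path at ωB97M-V/def2-TZVP//B3LYP-D3(BJ)/def2-SVP in the gas phase. Its counterpart stands at a reaction energy of -10.1 kcal/mol in electronic energy between the minima at the two ends of the path at B3LYP-D3(BJ)/def2-SVP in the gas phase. The two sides come to a reaction energy of -13.5 kcal/mol in electronic energy between the separate, relaxed molecules of the two sides at ωB97M-V/def2-TZVP//B3LYP-D3(BJ)/def2-SVP in the gas phase.

The blind forecast of -20.0 kcal/mol for the reaction energy in electronic energy between the separate, relaxed molecules of the two sides at ωB97M-V/def2-TZVP//B3LYP-D3(BJ)/def2-SVP in the gas phase lies 6.5 kcal/mol under the calculated value.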